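`COc1ccc(-[n:6]2[n:7][cH:9][n:3][n:1]2)cc1>>COc1ccc([N-:6][N+:7]#[CH:9])cc1.[N:3]#[N:1]`

`Clc1ccccc1-[n:6]1[n:7][cH:9][n:3][n:1]1>>Clc1ccccc1[N-:6][N+:7]#[CH:9].[N:3]#[N:1]`

Each of the two reactions drawn here, read from left to right, is a loss of dinitrogen from a 2-substituted tetrazole to a nitrile imine.

The single change between the two structures is the group on N6: the 4-methoxyphenyl member carries a 4-methoxyphenyl ring there, and the 2-chlorophenyl member carries a 2-chlorophenyl ring. The reactant of each member is a tetrazole, a five-membered ring of four nitrogen atoms and one carbon atom. Around this ring the atoms run N6, N7, C9, N3, N1, and N1 is bonded back to N6; C9 carries the ring's hydrogen. The same two bonds break in both members: C9-N3 and N6-N1. No bond forms between atoms that were unbonded in the reactant. The changed group therefore stands directly on an atom that loses a bond, attached to N6 through a carbon of the benzene ring. In the 2-chlorophenyl member, the chlorine occupies the ring carbon next to that attachment point; in the 4-methoxyphenyl member, the methoxy group occupies the ring carbon across from it. Each reaction gives two products. N1 and N3 leave as dinitrogen, joined by a triple bond. The other product is a nitrile imine, with the aryl group still on N6, a negative charge drawn on N6, a positive charge drawn on N7, and a triple bond drawn between N7 and C9, which retains its hydrogen.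

Each structure is the one optimised in the gas phase, with the solvent model added by a single-point calculation; for either member a barrier is the height above the reactant at its lowest located minimum; two barriers that lie 1.0 kcal/mol or less apart count as too close to call; the numbers compared are electronic energies at B3LYP-D3(BJ)/def2-SVP.

The barriers in the gas phase are 41.2 kcal/mol for the 4-methoxyphenyl member and 37.2 kcal/mol for the 2-chlorophenyl member: the 2-chlorophenyl member has the lower barrier, by 4.0 kcal/mol.

In a conductor-like polarizable continuum model of toluene the barrier is 42.3 kcal/mol for the 4-methoxyphenyl member and 38.9 kcal/mol for the 2-chlorophenyl member; the gap is 3.4 kcal/mol, and the lower barrier is the 2-chlorophenyl member's.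

Between the gas phase and the conductor-like model of toluene the two barriers move by +1.1 kcal/mol (the 4-methoxyphenyl member) and +1.7 kcal/mol (the 2-chlorophenyl member); the gap, the 2-chlorophenyl member's barrier less the 4-methoxyphenyl member's, goes from -4.0 kcal/mol to -3.4 kcal/mol: a move of 0.6 kcal/mol.

With 46 pairs of 46 reactions of this class counted, a barrier's move has a median size of 1.7 kcal/mol, a gap's move one of 0.2 kcal/mol, and eight of ten gaps move by no more than 0.7 kcal/mol; the order that is called in the gas phase, in 30 pairs, stands in the conductor-like model of toluene in 27, is turned round in none and is too close to call in 3; the count takes in this pair too.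

If a further pair of this class is in question, the estimate of the gap in the conductor-like model of toluene is the gap in the gas phase, to within 0.7 kcal/mol in eight cases of ten; a single barrier is another matter: its median move, 1.7 kcal/mol, is at least twice the gap's, 0.2 kcal/mol; how true the continuum model is lies outside these numbers.

The gap of this pair moves by 0.6 kcal/mol, which lies within the 0.7 kcal/mol that covers eight cases of ten; and the order stands: the lower barrier is the 2-chlorophenyl member's in the gas phase and in the conductor-like model of toluene.

How often such an estimate holds was counted on some computed cases of the class; for further cases it may hold less often.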